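`Cl[C:1]1=[CH:7][CH:5]=[CH:3]C1.CO/[CH:9]=[CH:2]/C=O`

Let us draw the ring in which the bonds change: at the saddle point the reacting atoms C1, C7, C5, C3, C2 and C9 close a ring of six atoms, and the calculation has it as exo, with the aldehyde group s-cis to the C9-C2 double bond. The diene is `Cl[C:1]1=[CH:7][CH:5]=[CH:3]C1`, a ring of five carbons as drawn, with chlorine on C1. Its partner is `CO/[CH:9]=[CH:2]/C=O`, where C9 bears the methoxy group and C2 bears the aldehyde group. Reading across to the product `CO[C@H:9]1[C@:1]2(Cl)C[C@@H:3]([CH:5]=[CH:7]2)[C@@H:2]1C=O`, we see what has to happen. C1-C9 forms and C3-C2 forms. C7-C5 rises to a double bond. C1-C7 drops to a single bond, C5-C3 drops to a single bond, and C9-C2 drops to a single bond. The chlorine ends up on a bridgehead carbon, next to the carbon that holds the methoxy group.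

Now we need an energy, and that means we need a convention, which we write in the corner of the board: energies are given in electronic energy at B3LYP-D3(BJ)/def2-SVP in the gas phase, unless something else is named, and a barrier is counted from the separated molecules. The saddle point and the minima on both sides are optimised at that level, and all other levels are single points on those structures. How high is the climb at the geometry's own level? We get a barrier in electronic energy above the separated molecules at B3LYP-D3(BJ)/def2-SVP in the gas phase that comes to 15.9 kcal/mol. And where does the product lie? The same optimisation yields a -19.3 kcal/mol reaction energy in electronic energy between the separate, relaxed molecules of the two sides at B3LYP-D3(BJ)/def2-SVP in the gas phase.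

What does this barrier look like when we keep the structures and change the level? We begin with the other split-valence basis set, where the single points show a barrier in electronic energy above the separated molecules at B3LYP-D3(BJ)/6-31G(d)//B3LYP-D3(BJ)/def2-SVP in the gas phase that comes to 15.2 kcal/mol. Against our home level, going from B3LYP-D3(BJ)/def2-SVP to B3LYP-D3(BJ)/6-31G(d)//B3LYP-D3(BJ)/def2-SVP, in electronic energy in the gas phase, moves the barrier, counted from the separated molecules, by 0.7 kcal/mol, which counts as about the same. Next on the board is the triple-zeta set, and there we find a barrier in electronic energy above the separated molecules at B3LYP-D3(BJ)/def2-TZVP//B3LYP-D3(BJ)/def2-SVP in the gas phase that comes to 21.3 kcal/mol. In terms of the shift, going from B3LYP-D3(BJ)/def2-SVP to B3LYP-D3(BJ)/def2-TZVP//B3LYP-D3(BJ)/def2-SVP, in electronic energy in the gas phase, raises the barrier, counted from the separated molecules, by 5.4 kcal/mol. For the product side this level has a -11.3 kcal/mol reaction energy in electronic energy between the separate, relaxed molecules of the two sides at B3LYP-D3(BJ)/def2-TZVP//B3LYP-D3(BJ)/def2-SVP in the gas phase.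

Then we change the functional's name. In the next column of the board stands a barrier in electronic energy above the separated molecules at M06-2X/6-31G(d)//B3LYP-D3(BJ)/def2-SVP in the gas phase that comes to 16.8 kcal/mol. Set beside our starting point, going from B3LYP-D3(BJ)/def2-SVP to M06-2X/6-31G(d)//B3LYP-D3(BJ)/def2-SVP, in electronic energy in the gas phase, moves the barrier, counted from the separated molecules, by 0.9 kcal/mol, which counts as about the same. Two levels remain, both with the triple-zeta set. For the one, going from B3LYP-D3(BJ)/def2-SVP to PBE0-D3(BJ)/def2-TZVP//B3LYP-D3(BJ)/def2-SVP, in electronic energy in the gas phase, raises the barrier, counted from the separated molecules, by 1.7 kcal/mol. For the other, going from B3LYP-D3(BJ)/def2-SVP to ωB97M-V/def2-TZVP//B3LYP-D3(BJ)/def2-SVP, in electronic energy in the gas phase, raises the barrier, counted from the separated molecules, by 5.7 kcal/mol. Outside that comparison, ωB97M-V/def2-TZVP, which benchmarks usually find more accurate, gives this step a barrier of 21.6 kcal/mol and a reaction energy of -22.9 kcal/mol on the same geometries.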